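The 1,3-dioxolan-2-yl member: `FC(F)(F)[C:5]1=[C:3](C(F)(F)F)[C@@:1]2(C3OCCO3)O[C@@H:6]1[CH:7]=[CH:9]2>>FC(F)(F)[c:5]1[c:3](C(F)(F)F)[c:1](C2OCCO2)o[cH:6]1.[CH:9]#[CH:7]`

The (methoxycarbonyl)methyl member: `COC(=O)C[C@:1]12O[C@H:6]([CH:7]=[CH:9]1)[C:5](C(F)(F)F)=[C:3]2C(F)(F)F>>COC(=O)C[c:1]1o[cH:6][c:5](C(F)(F)F)[c:3]1C(F)(F)F.[CH:9]#[CH:7]`

One class holds both reactions shown: taken from left to right as drawn, either one is a retro-Diels-Alder loss of an alkyne from a 7-oxanorbornadiene to a furan.

The single change between the two reactions is the group on C1: the 1,3-dioxolan-2-yl member carries there a five-membered ring with two oxygens, bound through the carbon between those oxygens, and the (methoxycarbonyl)methyl member carries a methylene bearing the ester group. On the left-hand side of each reaction stands one molecule, a bicycle: a six-membered carbon ring of C1, C3, C5, C6, C7 and C9, in which an oxygen bridges C1 and C6. C3 and C5 each bear a trifluoromethyl group and are joined by a double bond; a second double bond joins C7 and C9. On the right-hand side stand two molecules: a furan, whose five-membered ring holds C1, C3, C5, C6 and the bridging oxygen, and acetylene, made of C7 and C9. In both members, C1-C9 and C6-C7 break. C1-C3 rises to a double bond, C5-C6 rises to a double bond, C3-C5 drops to a single bond, and C7-C9 rises to a triple bond. The changed group sits directly on C1, an atom whose bonds change. On the left-hand side C1 holds C1-C9; on the right-hand side it is the furan carbon bonded to the ring oxygen and to C3.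

Either member's reaction energy is a difference between the separate, relaxed molecules of the two sides: right-hand side less left-hand side; the four numbers rest on the structures optimised at B3LYP-D3(BJ)/def2-SVP, on which the harmonic frequencies are computed at the same level; neither the level nor the medium changes: each number is a reaction energy at B3LYP-D3(BJ)/def2-SVP in the gas phase; two reaction energies within 1.0 kcal/mol of each other are too close to call; otherwise the more negative one is named as the lower; each free energy is that of ideal gases at 1 atm and 298.15 K; two product molecules have more free motion than the one reactant had, and only the free energy counts that gain of entropy. The reaction energies in electronic energy are 16.2 kcal/mol (the 1,3-dioxolan-2-yl member) and 14.3 kcal/mol (the (methoxycarbonyl)methyl member); the two differ by 1.9 kcal/mol, with the (methoxycarbonyl)methyl member the lower. In free energy the 1,3-dioxolan-2-yl member shows a reaction energy of 2.5 kcal/mol, the (methoxycarbonyl)methyl member one of -1.1 kcal/mol: the (methoxycarbonyl)methyl member is lower in reaction energy by 3.6 kcal/mol. The difference, the (methoxycarbonyl)methyl member's reaction energy less the 1,3-dioxolan-2-yl member's, is what a formal exchange would cost or give: the (methoxycarbonyl)methyl member's reaction forwards together with the 1,3-dioxolan-2-yl member's backwards. As the kind of energy changes, the 1,3-dioxolan-2-yl member's reaction energy shifts by -13.7 kcal/mol, the (methoxycarbonyl)methyl member's by -15.4 kcal/mol; the difference reads -1.9 kcal/mol in electronic energy and -3.6 kcal/mol in free energy and so changes by 1.7 kcal/mol. The count for this class covers 202 pairs built from 157 reactions: this change of the kind of energy shifts a reaction energy by 15.3 kcal/mol and the difference within a pair by 0.3 kcal/mol, median sizes; in eight pairs out of ten the difference changes by at most 1.3 kcal/mol; 108 pairs can be ranked in electronic energy, and in free energy the ranking is unchanged in 94, reversed in none and lost, as too close, in 14; this pair was itself counted for the class. If a pair is a new one of this class, estimate the difference in free energy by the one in electronic energy; eight times out of ten the two lie within 1.3 kcal/mol; the ranking is kept in 94 of 108 ranked pairs; one reaction energy alone shifts by 15.3 kcal/mol in the median, at least double the 0.3 kcal/mol of a difference; what is measured is the change of the kind of energy, not the error of the harmonic treatment. This pair: a change of 1.7 kcal/mol in the difference, outside the 1.3 kcal/mol that covers eight pairs in ten; the (methoxycarbonyl)methyl member stays the lower member, in electronic energy and in free energy.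

How often such an estimate holds was counted on some computed cases of the class; for further cases it may hold less often.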